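Notes on this step, starting from the drawing: `O=[C:1]=[CH2:9].C[C:7](C)=[C:5]=O>>C[C:7]1(C)[C:1](=O)[CH2:9][C:5]1=O`. C7 carries two methyl groups and C9 carries two hydrogens, so one reacting end is a dimethyl-substituted carbon and the other is a methylene end. C1 and C5 carry no hydrogen and no methyl group. Each is the central carbon of its ketene, with a double bond to oxygen on one side and a double bond to carbon on the other: C1 to C9, and C5 to C7. The two methyl groups therefore sit on C7, right next to C5. Neither reactant has a ring or a formal charge, and the two oxygens are the only atoms other than carbon and hydrogen.

As drawn, from left to right, this step is a [2+2] cycloaddition of two ketenes to a cyclobutane-1,3-dione.

The left-hand reactant is the parent ketene, and the right-hand one is the ketene with two methyl groups on its terminal carbon. Two bonds form, C9-C5 and C1-C7. Each joins the terminal carbon of one ketene to the central carbon of the other: the methylene end C9 bonds to C5, and the dimethyl-substituted C7 bonds to C1. C9-C1 drops to a single bond. C7-C5 drops to a single bond. No bond breaks outright and no atom leaves, so every atom of both reactants ends up in the product.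

The product holds a four-membered ring of carbon atoms. Going round that ring, the atoms run C7, C1, C9, C5 and back to C7, so C1 and C5 stand opposite each other, as do C7 and C9. C1 and C5 are now carbonyl carbons, each still drawn with its double bond to oxygen. C7 has four carbon neighbours, its two methyl groups plus C1 and C5, and bears no hydrogen. C9 stays a methylene group, now set between the two carbonyl carbons. The two new bonds thus differ at one end: C9-C5 runs from a carbonyl carbon to the carbon with two hydrogens, and C1-C7 runs from a carbonyl carbon to the carbon with two methyl groups.

At B3LYP-D3(BJ)/def2-SVP in the gas phase: electronic energies, counted from the complex of the two partners; a bond's progress is the share made of its change in Wiberg bond order between the path's two ends. 24.1 kcal/mol is the barrier, -22.8 kcal/mol the reaction energy. The saddle point in numbers: C9-C5 1.67 Å (bond order 0.70) and C1-C7 2.73 Å (bond order 0.16). There the two forming bonds have come 45% of their way on the mean; in its class, 68 steps computed alike, the median is 39% and eight of ten lie between 29% and 47%: this step lies inside that span. Halved at the median of their reaction energies, -27.8 kcal/mol, these steps show a median of 33% at the saddle points of the more downhill half and of 43% in the other half: in this class the bonds have come less far at the saddle points of the more downhill steps; this step is of the less downhill half. Its class beside two others computed alike, in the order of their median reaction energies; each gives that median and the median of how far the bonds have come at the saddle points: 196 steps of the kind a retro-Diels-Alder loss of dinitrogen from the bicyclic adduct of an azine and an alkene: -35.2 kcal/mol, 39%; this step's own class, 68 steps: -27.8 kcal/mol, 39%; 34 steps of the kind a [2+2] cycloreversion of a beta-lactam to an alkene and an isocyanate: +13.8 kcal/mol, 66%. Of every 100 steps of this step's class 99 have the bond in C9-C5's place further along at the saddle point, 1 the one in C1-C7's place, and in 0 the two are level or no call can be made; in this step C9-C5 is the further along.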